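`Fc1c(F)c(F)c([C:9]2=[C:7](Cl)[C:8](=[O:4])[C:10](=[O:2])[O:6]2)c(F)c1F`

The reactant is a five-membered ring of O6, C10, C8, C7 and C9. C10 bears the carbonyl oxygen O2 and stands between the ring oxygen O6 and C8, a second carbonyl carbon that bears O4. C7 carries the chlorine and is double-bonded to C9, and C9 carries the pentafluorophenyl group and closes the ring through O6. The step as drawn is `Fc1c(F)c(F)c([C:9]2=[C:7](Cl)[C:8](=[O:4])[C:10](=[O:2])[O:6]2)c(F)c1F>>[O+:2]#[C-:10].Fc1c(F)c(F)c([C:9](=[O:6])[C:7](Cl)=[C:8]=[O:4])c(F)c1F`.

As drawn, from left to right, this step is a loss of carbon monoxide from a furan-2,3-dione to an alpha-oxoketene.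

Two bonds break, O6-C10 and C10-C8, and both end at C10. C10 leaves with O2 as carbon monoxide. O6-C9 rises to a double bond, C8-C7 rises to a double bond, and C7-C9 drops to a single bond.

From the structures, the forecaster reasoned that repulsion between the adjacent carbonyl dipoles would weaken the C10-C8 bond. Carbon monoxide should be an exceptionally stable fragment to lose. The forming ketene should gain delocalization through C7 to the new ketone carbonyl on C9. The forecaster judged that the chlorine and the pentafluorophenyl group would slightly ease the loss. For the overall balance, the forecaster reasoned that the new carbon-oxygen triple and double bonds would only partly repay the two broken bonds. It thought the ketene would be a costly group to create, and it expected the products to end above the reactant in electronic energy.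

A number needs a convention: barriers are counted from the reactant at its lowest located minimum; unless something else is named they are given in electronic energy, in the gas phase, at ωB97M-V/def2-TZVP//B3LYP-D3(BJ)/def2-SVP. For this ring opening the calculation gives a barrier of 29.2 kcal/mol in electronic energy above the reactant at its lowest located minimum at ωB97M-V/def2-TZVP//B3LYP-D3(BJ)/def2-SVP in the gas phase. The blind forecast of 33.0 kcal/mol for the barrier in electronic energy above the reactant at its lowest located minimum at ωB97M-V/def2-TZVP//B3LYP-D3(BJ)/def2-SVP in the gas phase came out 3.8 kcal/mol too high.

The minimum at the reactant end of the path is a starting point of its own, and the count from there is a barrier of 29.2 kcal/mol in electronic energy above the minimum at the reactant end of the path at ωB97M-V/def2-TZVP//B3LYP-D3(BJ)/def2-SVP in the gas phase.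

The choice of level is a separate matter, and here the geometries stay fixed: the barrier in electronic energy above the reactant at its lowest located minimum in the gas phase, always with the saddle point and the minima on both sides as optimised at B3LYP-D3(BJ)/def2-SVP, comes to 30.1 kcal/mol at B3LYP-D3(BJ)/def2-SVP, 30.1 kcal/mol at B3LYP/6-31G(d), 26.5 kcal/mol at B3LYP-D3(BJ)/def2-TZVP, 34.6 kcal/mol at ωB97X-D/def2-SVP and 29.2 kcal/mol at ωB97M-V/def2-TZVP. Each alternative can also be read against the level of the geometries. To begin with, in electronic energy in the gas phase, the change from B3LYP-D3(BJ)/def2-SVP to B3LYP/6-31G(d)//B3LYP-D3(BJ)/def2-SVP moves the barrier, counted from the reactant at its lowest located minimum, by 0.0 kcal/mol, which counts as about the same. Next, in electronic energy in the gas phase, the change from B3LYP-D3(BJ)/def2-SVP to B3LYP-D3(BJ)/def2-TZVP//B3LYP-D3(BJ)/def2-SVP lowers the barrier, counted from the reactant at its lowest located minimum, by 3.6 kcal/mol. Finally, in electronic energy in the gas phase, the change from B3LYP-D3(BJ)/def2-SVP to ωB97X-D/def2-SVP//B3LYP-D3(BJ)/def2-SVP raises the barrier, counted from the reactant at its lowest located minimum, by 4.5 kcal/mol.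

What remains is where the step leads. The geometry level yields a reaction energy of 21.2 kcal/mol in electronic energy between the minima at the two ends of the path at B3LYP-D3(BJ)/def2-SVP in the gas phase. The rescored path carries a reaction energy of 14.8 kcal/mol in electronic energy between the minima at the two ends of the path at ωB97M-V/def2-TZVP//B3LYP-D3(BJ)/def2-SVP in the gas phase. The fragmentation costs a reaction energy of 17.1 kcal/mol in electronic energy between the separate, relaxed molecules of the two sides at ωB97M-V/def2-TZVP//B3LYP-D3(BJ)/def2-SVP in the gas phase. The blind forecast of 8.0 kcal/mol for the reaction energy in electronic energy between the separate, relaxed molecules of the two sides at ωB97M-V/def2-TZVP//B3LYP-D3(BJ)/def2-SVP in the gas phase came out 9.1 kcal/mol too low.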